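`[CH3:6][OH:5].CCC[N:9]=[C:7](C)C>>[CH2:6]=[O:5].CCC[NH:9][CH:7](C)C`

`[CH3:6][OH:5].C[C:7](C)=[N:9]c1c(F)c(F)c(F)c(F)c1F>>[CH2:6]=[O:5].C[CH:7](C)[NH:9]c1c(F)c(F)c(F)c(F)c1F`

One class holds both reactions shown: taken from left to right as drawn, either one is an uncatalysed transfer of two hydrogens from an alcohol to an imine.

One group separates the two drawings: N9 carries a propyl group in the propyl member and a pentafluorophenyl group in the pentafluorophenyl member. The propyl group is a straight chain of three carbon atoms, attached through its end carbon. The pentafluorophenyl group is a carbon ring with five fluorine atoms, attached through the one ring carbon that has no fluorine. On the left-hand side of each reaction stand methanol and an imine, in which N9 is double-bonded to C7 and C7 carries two methyl groups. On the right-hand side stand formaldehyde and a secondary amine, in which N9 is single-bonded to C7 and C7 carries the former H6 beside its two methyl groups.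

The bonds are the same in both members. The right-hand side has two bonds that the left-hand side lacks, H6-C7 and H5-N9. Two bonds of the left-hand side are gone, H6-C6 and O5-H5. C6-O5 rises to a double bond, and C7-N9 drops to a single bond.

On both sides of each reaction, the changed group sits directly on N9, an atom whose bonds change. It is thus next to C7, the other end of C7-N9. It belongs to a different molecule from C6 and O5 on both sides.

The same structures, those optimised at B3LYP-D3(BJ)/def2-SVP, are used at both levels; only the level changes; the reaction energies stay electronic and in the gas phase; reaction energies are ranked with their signs, the more negative being the lower, and not ranked at 1.0 kcal/mol or less apart; one definition serves both members: right-hand side less left-hand side, taken between the separate, relaxed molecules of the two sides. The propyl member has a reaction energy of 1.5 kcal/mol at B3LYP/def2-SVP, the pentafluorophenyl member one of -1.5 kcal/mol; the two differ by 3.0 kcal/mol, with the pentafluorophenyl member the lower. The reaction energies at B3LYP-D3(BJ)/def2-SVP are 0.6 kcal/mol (the propyl member) and -2.3 kcal/mol (the pentafluorophenyl member): the pentafluorophenyl member is lower in reaction energy by 2.9 kcal/mol. On paper, the pentafluorophenyl member's reaction forwards and the propyl member's backwards add up to an exchange, whose energy is the pentafluorophenyl member's reaction energy less the propyl member's. As the level changes, the propyl member's reaction energy shifts by -0.9 kcal/mol, the pentafluorophenyl member's by -0.8 kcal/mol; that takes the difference from -3.0 kcal/mol to -2.9 kcal/mol: a change of 0.1 kcal/mol. Within the class (169 counted pairs from 157 reactions), one reaction energy shifts by 0.5 kcal/mol and a pair's difference by 0.2 kcal/mol (median sizes); in eight pairs out of ten the difference changes by 0.6 kcal/mol at most; of 117 pairs with a lower member at B3LYP/def2-SVP, that member is still the lower at B3LYP-D3(BJ)/def2-SVP in 109, the other one in none, and the call is too close in 8; this pair is one of the pairs counted for the class. In the case of one more pair from this class, take the difference at B3LYP-D3(BJ)/def2-SVP to be its value at B3LYP/def2-SVP: within 0.6 kcal/mol of that value eight times out of ten; of the 117 ranked pairs the ranking survives in 109; single reaction energies are shifted at least twice as much, 0.5 kcal/mol against 0.2 kcal/mol in the median; agreement between the two settings is counted; the accuracy of either level is a separate matter. Held against that rule, this pair's difference changes by 0.1 kcal/mol, within the rule's 0.6 kcal/mol; and the pentafluorophenyl member keeps the lower reaction energy from B3LYP/def2-SVP to B3LYP-D3(BJ)/def2-SVP.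

How often such an estimate holds was counted on some computed cases of the class; for further cases it may hold less often.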